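The trimethylsilyl member: `C[Si](C)(C)/[CH:5]=[CH:7]/[CH2:6][B:1](Cl)Cl>>C[Si](C)(C)[C@H:5]([CH:7]=[CH2:6])[B:1](Cl)Cl`

The tert-butoxy member: `CC(C)(C)O/[CH:5]=[CH:7]/[CH2:6][B:1](Cl)Cl>>CC(C)(C)O[C@H:5]([CH:7]=[CH2:6])[B:1](Cl)Cl`

The two reactions shown share their class: either one, taken from left to right as drawn, is a 1,3-borotropic shift of an allylboron compound.

One group is swapped between the two structures: the trimethylsilyl member has a trimethylsilyl group on C5, bound through silicon, and the tert-butoxy member has a tert-butoxy group there, bound through oxygen. On the left-hand side of each reaction stands an open chain of three carbons, C5, C7 and C6. C7-C5 is the double bond, and C6 is a methylene carbon carrying B1, the boron atom with its two chlorines. On the right-hand side stands an isomer in which C5 carries B1 and the chain ends in a vinyl group made of C7 and C6, with C6 as the terminal methylene. B1-C5 is the new bond, and B1-C6 is lost. C6-C7 rises to a double bond, and C7-C5 drops to a single bond. The changed group sits directly on C5, an atom whose bonds change, on both sides. On the left-hand side, C7 stands between the carbon bearing the group and the carbon bearing boron. On the right-hand side, the group and B1 share C5.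

A reaction energy is, for both members, the difference between the reactant and the product, each at its lowest located minimum, left-hand side subtracted from right-hand side; lower means more negative or less positive, and a lower member is named only where the two differ by more than 1.0 kcal/mol; the structures of reactants and products were optimised once, at B3LYP-D3(BJ)/def2-SVP, and their harmonic frequencies come from that level too; the reaction energies compared come from the single level B3LYP-D3(BJ)/def2-SVP, for the gas phase; the conditions behind a free energy are an ideal gas at 1 atm for each molecule, and 298.15 K.

The trimethylsilyl member's reaction energy in electronic energy amounts to -5.6 kcal/mol, the tert-butoxy member's to 8.5 kcal/mol; the two differ by 14.1 kcal/mol, with the trimethylsilyl member the lower.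

Taken in free energy, the reaction energy is -3.7 kcal/mol in the trimethylsilyl member's case and 8.9 kcal/mol in the tert-butoxy member's; the difference comes to 12.6 kcal/mol, and the lower value belongs to the trimethylsilyl member.

The difference, the tert-butoxy member's reaction energy less the trimethylsilyl member's, is what a formal exchange would cost or give: the tert-butoxy member's reaction forwards together with the trimethylsilyl member's backwards.

The trimethylsilyl member's reaction energy shifts by +1.9 kcal/mol between electronic energy and free energy; the tert-butoxy member's shifts by +0.4 kcal/mol; the difference between the two changes by 1.5 kcal/mol, from +14.1 kcal/mol to +12.6 kcal/mol.

For 128 counted pairs from 93 reactions of the class, the median sizes are 0.7 kcal/mol for the shift of a reaction energy and 1.3 kcal/mol for the change of a difference; in eight pairs out of ten the change stays at 2.0 kcal/mol or less; a lower member is named in electronic energy in 103 pairs; in free energy that member stays lower in 96, gives way in none, and the call is too close in 7; the pairs counted for the class include this pair.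

Looking ahead to the next pair of this class, the difference in free energy can be put equal to the one in electronic energy, a rule that is off by 2.0 kcal/mol or less eight times out of ten; of the 103 ranked pairs the ranking survives in 96; in this class one reaction energy alone shifts no more than a difference changes: 0.7 kcal/mol against 1.3 kcal/mol in the median; what is measured is the change of the kind of energy, not the error of the harmonic treatment.

The rule, applied to this pair, misses by 1.5 kcal/mol, within the 2.0 kcal/mol allowed; the ranking is the same both times: the trimethylsilyl member lies lower in electronic energy and in free energy.

How often such an estimate holds was counted on some computed cases of the class; for further cases it may hold less often.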